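`[CH2:6]=[N+:7]=[N-:4].Fc1cc(F)cc([C:9]#[CH:1])c1>>Fc1cc(F)cc([C:9]2=[CH:1][CH2:6][N:7]=[N:4]2)c1`

`[CH2:6]=[N+:7]=[N-:4].Fc1c(F)c(F)c([C:9]#[CH:1])c(F)c1F>>Fc1c(F)c(F)c([C:9]2=[CH:1][CH2:6][N:7]=[N:4]2)c(F)c1F`

Taken from left to right as drawn, the one reaction is a 1,3-dipolar cycloaddition of a diazo compound to an alkyne and so is the other.

In both reactions the left-hand side holds the same diazo compound, whose methylene carbon C6 is double-bonded to N7, with N7 double-bonded to the terminal N4; N7 carries a formal positive charge and N4 a formal negative one. Beside it stands an aryl alkyne, in which the triple bond C1-C9 joins the terminal carbon C1, bearing hydrogen, to C9, bearing the aryl ring. The right-hand side of each reaction is a single molecule with a ring of five atoms, C9, C1, C6, N7 and N4, and no formal charges. Two bonds form: C6-C1 and N4-C9. C6-N7 drops to a single bond, and C1-C9 is drawn as a double bond on the right-hand side. Every pair of atoms bonded on the left-hand side remains bonded on the right-hand side, so no bond is drawn as broken. The one group that is changed is the aryl ring on C9: in the 3,5-difluorophenyl member it carries two fluorine atoms, in the pentafluorophenyl member five. On both sides this ring is bonded directly to C9, an atom whose bonds change, and on the right-hand side C9 is a ring atom between N4 and C1. The fluorine atoms stand further off, on ring carbons beyond the one bonded to C9.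

One definition serves both members: right-hand side less left-hand side, taken between the separate, relaxed molecules of the two sides; the structures of reactants and products were optimised once, in the gas phase, and both media use them; lower means further towards the negative; at 1.0 kcal/mol or less apart, two reaction energies are too close to call; what is compared throughout is the electronic reaction energy at B3LYP-D3(BJ)/def2-SVP.

The reaction energies in the gas phase are -56.6 kcal/mol (the 3,5-difluorophenyl member) and -54.3 kcal/mol (the pentafluorophenyl member), so that the 3,5-difluorophenyl member lies 2.3 kcal/mol lower.

Taken in a conductor-like polarizable continuum model of acetonitrile, the reaction energy is -58.1 kcal/mol in the 3,5-difluorophenyl member's case and -56.1 kcal/mol in the pentafluorophenyl member's, so that the 3,5-difluorophenyl member lies 2.0 kcal/mol lower.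

On paper, the pentafluorophenyl member's reaction forwards and the 3,5-difluorophenyl member's backwards add up to an exchange, whose energy is the pentafluorophenyl member's reaction energy less the 3,5-difluorophenyl member's.

From the gas phase to the conductor-like model of acetonitrile, -1.5 kcal/mol is the shift of the 3,5-difluorophenyl member's reaction energy and -1.8 kcal/mol that of the pentafluorophenyl member's; the difference reads +2.3 kcal/mol in the gas phase and +2.0 kcal/mol in the conductor-like model of acetonitrile and so changes by 0.3 kcal/mol.

For 329 pairs from 315 reactions of the class, a reaction energy shifts by 1.0 kcal/mol in the median, a difference by 0.6 kcal/mol (sizes only); eight in ten differences change by 1.6 kcal/mol at most; 261 pairs can be ranked in the gas phase, and in the conductor-like model of acetonitrile the ranking is unchanged in 227, reversed in none and lost, as too close, in 34; this pair is part of that count.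

If a further pair from the class is to be judged, the difference in the gas phase is kept as the estimate in the conductor-like model of acetonitrile, with 1.6 kcal/mol either way covering eight cases out of ten; in 227 of the 261 ranked pairs the lower member stays the same; the 0.6 kcal/mol of a difference compares with 1.0 kcal/mol for a reaction energy on its own: larger, though not double; agreement between the two settings is counted; the accuracy of the continuum model is a separate matter.

For this pair the rule is off by 0.3 kcal/mol, a miss within the 1.6 kcal/mol that covers eight pairs in ten; the ranking is the same both times: the 3,5-difluorophenyl member lies lower in the gas phase and in the conductor-like model of acetonitrile.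

How often such an estimate holds was counted on some computed cases of the class; for further cases it may hold less often.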